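In `COCc1cccc([C:2]#[N+:7][S-:5])c1.Cl[C:1]#[CH:4]>>COCc1cccc(-[c:2]2[n:7][s:5][c:1](Cl)[cH:4]2)c1` two bonds have to be made, C2-C4 and S5-C1, and none has to be broken outright.

The step drawn here, read from left to right, is a 1,3-dipolar cycloaddition of a nitrile sulfide to an alkyne.

What does the left-hand molecule bring? The nitrile sulfide `COCc1cccc([C:2]#[N+:7][S-:5])c1` offers a chain of three atoms, C2, N7 and S5. A triple bond joins C2 to N7, N7 carries a formal positive charge, and S5 carries a formal negative charge. C2 bears a benzene ring. That ring has a methoxymethyl group meta to C2, and the ether oxygen of this group is joined to none of the labelled atoms.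

What does the other molecule bring? The partner `[CH:4]#[C:1]Cl` is chloroacetylene, two carbons joined by the triple bond C4-C1. C1 bears chlorine and C4 bears hydrogen, so the two ends of this triple bond differ.

Which end meets which? As drawn, the carbon end of the chain, C2, bonds to the hydrogen-bearing C4. The sulfur end of the chain, S5, bonds to the chlorine-bearing C1.

What becomes of the two triple bonds? C2-N7 is a triple bond on the left and a ring bond on the right, and C4-C1 is drawn the same way. The formal charges on N7 and S5 are absent from the right-hand side.

What is new in the product? `COCc1cccc(-[c:2]2[cH:4][c:1](Cl)[s:5][n:7]2)c1` has one new five-membered ring, which holds all five labelled atoms. In it C2 bears the substituted benzene ring, C4 its hydrogen, and C1 its chlorine beside S5.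

On geometries from B3LYP-D3(BJ)/def2-SVP throughout: electronic energies in the gas phase, with barriers from the separated molecules. At B3LYP/def2-SVP this step's barrier is 15.3 kcal/mol, at B3LYP-D3(BJ)/def2-SVP 8.5 kcal/mol: a move by -6.8 kcal/mol. The class's own record, 298 steps computed alike: a median move of -8.1 kcal/mol, eight of ten from -10.0 kcal/mol to -6.1 kcal/mol: this step lies inside that span. For a next step of this class computed alike: add the class's median to the barrier at B3LYP/def2-SVP and allow for 2.0 kcal/mol: so near the sum came to the barrier at B3LYP-D3(BJ)/def2-SVP in eight of ten or more of these steps. On this step itself 15.3 kcal/mol with the median added gives 7.2 kcal/mol, 1.3 kcal/mol from the 8.5 kcal/mol at B3LYP-D3(BJ)/def2-SVP: within that allowance.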